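`CCOc1cc[c:9](-[c:8]2[n:6][o:3][c:2](=O)[o:4]2)cc1`

Start with what sits where. The aryl ring carries an ethoxy group para to C9, and C9 is bonded to C8. The heterocycle on that aryl group is a five-membered ring. C8 has N6 and O4 as its ring neighbours, N6 is bonded to O3, and O3 and O4 both sit on C2, which also holds a carbonyl oxygen.

The reaction as drawn is `CCOc1cc[c:9](-[c:8]2[n:6][o:3][c:2](=O)[o:4]2)cc1>>CCOc1cc[c:9]([N:6]=[C:8]=[O:4])cc1.O=[C:2]=[O:3]`.

The step drawn here, read from left to right, is a loss of carbon dioxide from a dioxazolone to an isocyanate (the Lossen type).

Reading across the arrow, C9-N6 forms, and C9-C8, N6-O3 and C2-O4 break. C2 leaves with O3 as carbon dioxide, and C8 keeps N6 and O4 in the isocyanate. C9 ends up on N6.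

The forecaster reasoned that the weak N6-O3 bond would stretch first, with C2-O4 lengthening in concert as the carbon dioxide took shape. It expected C9 to move from C8 to N6 only after that, with C9-C8 essentially intact at the saddle point. The forecaster pictured one saddle point and a path in two distinct stages. It thought the barrier would come from breaking N6-O3 while the gain from losing carbon dioxide was still unrealised. The forecaster judged that the transition state would be early because only the first stage would be partly advanced there.

For the energies, barriers are counted from the minimum at the reactant end of the path; unless something else is named they are given in electronic energy, in the gas phase, at B3LYP-D3(BJ)/def2-SVP. For the bonds, bond orders are Wiberg bond orders in the IAO basis.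

How high is the climb? The calculation gives a 41.2 kcal/mol barrier in electronic energy above the minimum at the reactant end of the path at B3LYP-D3(BJ)/def2-SVP in the gas phase, next to a 44.6 kcal/mol barrier in electronic energy above the minimum at the reactant end of the path at ωB97M-V/def2-TZVP//B3LYP-D3(BJ)/def2-SVP in the gas phase. The blind forecast of 27.0 kcal/mol for the barrier in electronic energy above the minimum at the reactant end of the path at B3LYP-D3(BJ)/def2-SVP in the gas phase was 14.2 kcal/mol too low.

Where does the transition state lie? The transition state comes at 32% of the stretch of the path in which the bonds change. There the bonds to read are C9-N6, C9-C8, N6-O3 and C2-O4: at 32% of the stretch of the path in which the bonds change the electronic energy at B3LYP-D3(BJ)/def2-SVP in the gas phase is 41.2 kcal/mol above the minimum at the reactant end of the path, with C9-N6 at 2.11 Å (bond order 0.21), C9-C8 at 1.52 Å (0.86), N6-O3 at 1.97 Å (0.33), C2-O4 at 1.98 Å (0.28). As for its position, the blind forecast that the transition state would be early does not hold: judged by how far the bond changes have come, the transition state is central.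

Do the bonds change together or one after the other? The forecast that the path would run in two stages does not hold: along the path the bonds change in one stage. For the two ring bonds N6-O3 and C2-O4, along the path C2-O4 and N6-O3 change together. Turning to the sequence of N6-O3 and C9-C8, the blind forecast that N6-O3 would change before C9-C8 along the path holds: along the path C9-C8 lags behind N6-O3. Taking those two bonds one at a time, N6-O3 reaches half of its change at 25% of the stretch of the path in which the bonds change, and C9-C8 reaches half of its change at 59% of that stretch.

Next look at C9, the carbon shared by C9-N6 and C9-C8: at 74% of the stretch of the path in which the bonds change the electronic energy at B3LYP-D3(BJ)/def2-SVP in the gas phase is 2.2 kcal/mol above the minimum at the reactant end of the path, with C9-N6 at 1.53 Å (bond order 0.81), C9-C8 at 1.79 Å (0.28), N6-O3 at 2.59 Å (0.00), C2-O4 at 2.43 Å (0.02).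

The point at 74% of that stretch is not the path's end: its energy stands 45.8 kcal/mol above the minimum at the product end of the path. The step has a reaction energy of -43.6 kcal/mol in electronic energy between the minima at the two ends of the path at B3LYP-D3(BJ)/def2-SVP in the gas phase.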